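You asked how high the barrier is when this diene adds to each of four fluorinated aldehydes, and what else changes from one to the next.

Start with the atoms that react, as drawn in `C[C:4]([CH:5]=[CH2:3])=[CH2:1].Fc1c(F)c(F)c(C[CH:7]=[O:9])c(F)c1F>>C[C:4]1=[CH:5][CH2:3][C@@H:7](Cc2c(F)c(F)c(F)c(F)c2F)[O:9][CH2:1]1`. In the diene `[CH2:3]=[CH:5][C:4](=[CH2:1])C`, C4 carries a methyl group, and C1 and C3 are the two methylene ends. In the aldehyde `[O:9]=[CH:7]Cc1c(F)c(F)c(F)c(F)c1F`, the carbonyl carbon C7 bears a hydrogen and a methylene group, and that methylene carries a pentafluorophenyl ring.

The other members keep this diene and vary only the group on that methylene. In `[O:9]=[CH:7]CF`, the fluoro member, a fluorine sits directly on the methylene. In `[O:9]=[CH:7]Cc1cc(F)cc(F)c1`, the 3,5-difluorophenyl member, a phenyl ring with two fluorines stands there. In `[O:9]=[CH:7]Cc1ccc(F)cc1`, the 4-fluorophenyl member, the phenyl ring has one fluorine, opposite its point of attachment. Three members therefore hold their fluorines out on a ring, and one holds its fluorine on the carbon next to C7.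

What happens is common to all four. Two bonds form, C3-C7 and C1-O9, and a six-membered ring closes through C1, C4, C5, C3, C7 and O9. As drawn, C5-C4 rises to a double bond. C3-C5 drops to a single bond, as do C4-C1 and C7-O9. The pentafluorophenyl product is `CC1=CC[C@@H](Cc2c(F)c(F)c(F)c(F)c2F)OC1`.

Before any number, here is what a forecaster reasoned from the drawings alone. The forecaster reasoned that the barrier would depend on how strongly the varied group pulls electron density out of the carbonyl. It reasoned that a fluorine directly on the neighbouring carbon would exert the strongest pull on C7, and it expected the lowest barrier for the fluoro member. The forecaster expected that the pentafluorophenyl member would come second, with five fluorines draining the ring and the carbonyl beyond it. The forecaster thought that the 3,5-difluorophenyl ring would withdraw only inductively, and it judged that this member would sit third. The forecaster argued that the fluorine of the 4-fluorophenyl ring would also donate into the ring, and it expected the highest barrier there.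

Now to the energies. What follows is electronic energy at ωB97M-V/def2-TZVP on geometries from B3LYP-D3(BJ)/def2-SVP in the gas phase, with each barrier counted from the separated molecules, wherever nothing else is named.

On the sequence of the four barriers, the blind forecast that the barriers would rise in the order the fluoro member, the pentafluorophenyl member, the 3,5-difluorophenyl member and the 4-fluorophenyl member stays open: the calculation does not settle it: in rising order of the barrier in electronic energy above the separated molecules at ωB97M-V/def2-TZVP//B3LYP-D3(BJ)/def2-SVP in the gas phase: the fluoro member, 23.9 kcal/mol, and the 3,5-difluorophenyl member, 24.0 kcal/mol, and the pentafluorophenyl member, 24.6 kcal/mol, and the 4-fluorophenyl member, 24.8 kcal/mol, about the same. Across the series the calculation gives a range of 0.9 kcal/mol between the lowest and the highest value of the barrier in electronic energy above the separated molecules at ωB97M-V/def2-TZVP//B3LYP-D3(BJ)/def2-SVP in the gas phase in the series.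

Next, the energy of the whole step. The first member shows a reaction energy for the pentafluorophenyl member of -29.8 kcal/mol in electronic energy between the separate, relaxed molecules of the two sides at ωB97M-V/def2-TZVP//B3LYP-D3(BJ)/def2-SVP in the gas phase. Beside it stands a reaction energy for the fluoro member of -30.4 kcal/mol in electronic energy between the separate, relaxed molecules of the two sides at ωB97M-V/def2-TZVP//B3LYP-D3(BJ)/def2-SVP in the gas phase. Then comes a reaction energy for the 3,5-difluorophenyl member of -29.9 kcal/mol in electronic energy between the separate, relaxed molecules of the two sides at ωB97M-V/def2-TZVP//B3LYP-D3(BJ)/def2-SVP in the gas phase. The remaining aldehyde gives a reaction energy for the 4-fluorophenyl member of -29.1 kcal/mol in electronic energy between the separate, relaxed molecules of the two sides at ωB97M-V/def2-TZVP//B3LYP-D3(BJ)/def2-SVP in the gas phase.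

Let us now stop at the transition state itself. The bond orders are of Wiberg's kind, in the IAO basis, at B3LYP-D3(BJ)/def2-SVP. The transition state is central in all four members.

How far have the forming bonds come there? On average the two forming bonds stand at 41% of their change in bond order at the transition state of the pentafluorophenyl member, and on average the two forming bonds stand at 40% of their change in bond order at the transition state of the fluoro member. For the remaining pair, on average the two forming bonds stand at 41% of their change in bond order at the transition state of the 3,5-difluorophenyl member, and on average the two forming bonds stand at 42% of their change in bond order at the transition state of the 4-fluorophenyl member.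

Take one member bond by bond. C3-C7 stands at 49% of its change in bond order, and C1-O9 stands at 34% of its change in bond order. At the transition state of the 4-fluorophenyl member, C1-O9 is less advanced than C3-C7.

One question remains: how evenly do the bonds change? The first two transition states carry a synchronicity of 0.83 at the transition state of the pentafluorophenyl member and a synchronicity of 0.85 at the transition state of the fluoro member. The other two carry a synchronicity of 0.83 at the transition state of the 3,5-difluorophenyl member and a synchronicity of 0.82 at the transition state of the 4-fluorophenyl member.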